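Notes on one step, for later. Start with what the forecaster had in front of it: the two structures, the bonds that change, the level, the medium and the questions asked. It had no number of the calculation at all.

The drawing: `c1ccc([C:2](=[O:8])[SiH3:3])cc1>>c1ccc([C:2][O:8][SiH3:3])cc1`. The step drawn here, read from left to right, is a 1,2-shift of silicon from carbon to oxygen in an acylsilane.

Reading the structures: in the reactant C2 bears the phenyl ring, the silyl group through Si3, and O8 through a double bond. In the product the silyl group stands on O8, and C2 has two neighbours, the ring and O8. One bond forms and one breaks: Si3-O8 forms, Si3-C2 breaks. C2-O8 drops to a single bond in the same step.

From these structures the forecaster reasoned that C2 would end up as a singlet carbene. The forecaster thought the step should be clearly uphill, because the strong new silicon-oxygen bond would not make up for the lost carbonyl double bond and a divalent carbon. The forecaster concluded that an uphill step should have a late transition state, one that would already look like the carbene. Silicon would then be strongly bonded to oxygen and loosely attached to carbon. The forecaster expected Si3-C2 to be stretched well beyond its normal value. Si3-O8 should be only modestly longer than a normal single bond. The forecaster judged that the bridged geometry would put the barrier clearly above the product.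

Now the calculation, geometry before energies. The optimised saddle point carries a single imaginary frequency of 118i cm-1. The motion along that mode is the place to begin. Si3-O8 makes up 24% of the stretching of the two forming and breaking bonds in the imaginary mode, and Si3-C2 makes up 76% of the stretching of the two forming and breaking bonds in the imaginary mode.

Next, the bond that breaks. The calculation has Si3-C2 measuring 1.95 Å at the reactant end of the path, and then Si3-C2 measuring 2.06 Å at the transition state. The forecast of 2.25 Å for Si3-C2 is 0.19 Å longer than the calculated value.

Then the bond that forms, taken from the other end of the path. The optimised structures have Si3-O8 measuring 1.73 Å at the product end of the path and Si3-O8 measuring 1.81 Å at the transition state. The forecast of 1.90 Å for Si3-O8 is 0.09 Å longer than the calculated value and counts as a hit.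

Distances alone leave open how much bonding remains at the saddle point, so bond orders come next. Charges are IAO charges and bond orders are Wiberg bond orders in the IAO basis, at B3LYP-D3(BJ)/def2-SVP. The structure shows an Si3-O8 bond order of 0.47 at the transition state and an Si3-C2 bond order of 0.47, beside a C2-O8 bond order of 1.50. Set against the two ends of the path, Si3-O8 has covered 66% of the way to its product bond order, and Si3-C2 has covered 53% of the way to its product bond order. The two forming and breaking bonds have made 59% of their change in bond order on average. On where the saddle point sits along the path, the blind forecast that the transition state would be late does not hold: this is a central transition state.

Charges are worth reading atom by atom, each reactant value beside its partner from the saddle region. The silicon atom carries a charge of 0.54 e on Si3 at the reactant end of the path and a charge of 0.81 e on Si3 at the transition state. The oxygen atom carries a charge of -0.38 e on O8 at the reactant end of the path and a charge of -0.48 e on O8 at the transition state. The carbon atom that loses the silyl group carries a charge of 0.13 e on C2 at the reactant end of the path and a charge of 0.02 e on C2 at the transition state.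

That leaves the energies, and one convention covers all of them: energies are given in free energy (low modes after Grimme, 1 M) at ωB97M-V/def2-TZVP//B3LYP-D3(BJ)/def2-SVP in the gas phase, unless something else is named, and a barrier is counted from the reactant at its lowest located minimum. The two ends of the step come before the climb, and between them the calculation puts a 26.0 kcal/mol reaction energy in free energy (low modes after Grimme, 1 M) between the separate, relaxed molecules of the two sides at ωB97M-V/def2-TZVP//B3LYP-D3(BJ)/def2-SVP in the gas phase. The climb to the saddle point comes out as a 28.4 kcal/mol barrier in free energy (low modes after Grimme, 1 M) above the reactant at its lowest located minimum at ωB97M-V/def2-TZVP//B3LYP-D3(BJ)/def2-SVP in the gas phase. The blind forecast of 30.0 kcal/mol for the barrier in free energy (low modes after Grimme, 1 M) above the reactant at its lowest located minimum at ωB97M-V/def2-TZVP//B3LYP-D3(BJ)/def2-SVP in the gas phase lies 1.6 kcal/mol over the calculated value and counts as a hit.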